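`C[S@+:4]([CH2-:3])[CH2:7][CH:1](CC#N)CC#N`

The ring of five reacting atoms at the saddle point runs through C3, S4, C7, C1 and H1 in the reaction `C[S@+:4]([CH2-:3])[CH2:7][CH:1](CC#N)CC#N>>C[S:4][CH3:3].N#CC[C:1](CC#N)=[CH2:7]`. As drawn, from left to right, this step is an alpha',beta elimination of a free sulfonium ylide over five centres, the ylide carbon taking the beta hydrogen, giving an alkene and a sulfide. The reactant `[CH2-:3][S@@+:4](C)[CH2:7][CH:1](CC#N)CC#N` is a neutral molecule with two formal charges on neighbouring atoms: S4 is positive and C3, a methylene carbon, is negative. S4 bears three carbons, namely C3, C7 and a methyl group, and it is a stereocentre as drawn. C7 is a methylene carbon that links S4 to C1. C1 is a tertiary carbon: besides C7 and H1 it bears two cyanomethyl groups, each with its cyano group one methylene away from C1. In the step, the H1-C1 bond breaks and H1-C3 forms, the C7-S4 bond breaks, and C1-C7 rises to a double bond. The products are two neutral molecules. In `C[S:4][CH3:3]`, dimethyl sulfide, C3 is now a methyl carbon bearing the former H1, and S4 is an uncharged sulfur with two bonds to carbon. In the alkene `[CH2:7]=[C:1](CC#N)CC#N`, C7 is now a terminal methylene carbon. Measured from the reactant at its lowest located minimum, the two barriers share one level, B3LYP-D3(BJ)/def2-SVP, which also gave geometries and harmonic frequencies; the gas counts as ideal, 1 atm, 298.15 K; in this class one molecule passes through the saddle point. A Gibbs free energy of activation adds to the electronic barrier the changes in zero-point energy, thermal enthalpy and, times minus the temperature, entropy. This step's correction, -1.5 kcal/mol, is the barrier in free energy, 4.6 kcal/mol, less the electronic barrier, 6.1 kcal/mol. The class is counted over 62 steps: their median correction is -1.9 kcal/mol, and four in five of them fall between -2.4 kcal/mol and -1.3 kcal/mol; the step told here lies inside that range. With only the electronic barrier of a further step in hand: take off 1.9 kcal/mol, keep 0.6 kcal/mol as margin; at least four of five counted steps lay inside. What the median correction gives here, 4.2 kcal/mol, misses the computed 4.6 kcal/mol by 0.4 kcal/mol: inside the margin. B3LYP-D3(BJ)/def2-SVP puts this step's electronic barrier too low: on the same geometries ωB97M-V/def2-TZVP gives 15.4 kcal/mol.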